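Here is the step, with the groups on its reacting atoms in view: `C[C:3](Cl)=[C:5]=O.C1C[CH:9]=[CH:8]1>>C[C@:3]1(Cl)[C:5](=O)[C@@H:8]2CC[C@H:9]12`. The step drawn here, read from left to right, is a [2+2] cycloaddition of a ketene with an alkene to a cyclobutanone. What sits on C3? A methyl group and a chlorine atom, and C3 is double-bonded to C5, which carries the oxygen of the ketene, `C[C:3](Cl)=[C:5]=O`. And the partner? That is cyclobutene, `[CH:9]1=[CH:8]CC1`: C8 and C9 are the two carbons of its double bond, each with one hydrogen and each next to a ring methylene. What do you find on the product side, `C[C@:3]1(Cl)[C:5](=O)[C@@H:8]2CC[C@@H:9]21`? You find two four-membered rings sharing one bond. Which bonds are new? C3-C9 forms and C5-C8 forms. What becomes of the double bonds? C3-C5 drops to a single bond, and C8-C9 drops to a single bond. C8-C9 is the bond that the rings share, and the ketone carbon C5 lies between C3 and C8. A reaction energy is the difference between the separate, relaxed molecules of the two sides; both levels are run on one set of geometries, from B3LYP-D3(BJ)/def2-SVP; electronic energies in the gas phase are used throughout. For this step the calculation gives a reaction energy of -39.1 kcal/mol at B3LYP-D3(BJ)/def2-SVP and of -32.6 kcal/mol at B3LYP-D3(BJ)/def2-TZVP: the reaction energy shifts by +6.5 kcal/mol. Among the 85 steps counted for this class, shifts run from +5.6 kcal/mol to +7.1 kcal/mol in eight cases of ten, with a median of +6.3 kcal/mol; among those counted, this step lies inside that span. Given a further step of the class, add 6.3 kcal/mol to its reaction energy at B3LYP-D3(BJ)/def2-SVP to estimate the one at B3LYP-D3(BJ)/def2-TZVP, give or take 0.8 kcal/mol, as far as that span reaches from the median; such a margin covers the move from one level to the other and says nothing of the error left at the second. On this step: -39.1 kcal/mol plus 6.3 kcal/mol gives -32.8 kcal/mol; the value computed at B3LYP-D3(BJ)/def2-TZVP is -32.6 kcal/mol, 0.2 kcal/mol away, inside the margin.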